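`Fc1cc(F)cc(/[CH:1]=[CH:2]/[CH2:7][S:8][C:6]#[N:4])c1`

Look at what the drawing puts on the reacting atoms. C1 carries a phenyl ring with two fluorine atoms and is doubly bonded to C2. C2 is joined to the methylene carbon C7, and C7 holds sulfur S8, which bears the cyano group of C6 and N4. Here is the step: `Fc1cc(F)cc(/[CH:1]=[CH:2]/[CH2:7][S:8][C:6]#[N:4])c1>>Fc1cc(F)cc([C@@H:1]([N:4]=[C:6]=[S:8])[CH:2]=[CH2:7])c1`. N4-C1 forms and S8-C7 breaks, while C2-C1 drops to a single bond, N4-C6 drops to a double bond, and C7-C2 and C6-S8 rise to double bonds. At the transition state the reacting atoms form a ring of six atoms. The step drawn here, read from left to right, is a [3,3]-sigmatropic rearrangement of an allylic cyanate or thiocyanate to an isocyanate or isothiocyanate.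

What would you expect from the structures alone? The forecaster reasoned that the thiocyanate fragment would become anion-like and the allyl part cation-like. Positive character should gather at benzylic C1, and the aryl ring should ease the barrier by delocalization. The two fluorine atoms should blunt that help somewhat. The forecaster judged the cleavage of the carbon-sulfur bond to be not very costly. And the whole step? The forecaster argued that the isothiocyanate linkage should be intrinsically the more stable one. Conjugation between alkene and aryl ring would be lost as C1 turns tetrahedral. The less substituted vinyl group should cost something too. It concluded that these losses would eat into the gain and leave the step exothermic.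

Now to the calculation: what follows is electronic energy at ωB97M-V/def2-TZVP on geometries from B3LYP-D3(BJ)/def2-SVP in the gas phase, with each barrier counted from the reactant at its lowest located minimum, wherever nothing else is named. How high is the climb? The saddle point stands at a barrier that comes to 27.1 kcal/mol above the reactant at its lowest located minimum, in electronic energy at ωB97M-V/def2-TZVP//B3LYP-D3(BJ)/def2-SVP in the gas phase. The blind forecast of 24.0 kcal/mol for the barrier in electronic energy above the reactant at its lowest located minimum at ωB97M-V/def2-TZVP//B3LYP-D3(BJ)/def2-SVP in the gas phase lies 3.1 kcal/mol under the calculated value.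

From where do you count? One molecule rearranges here, so no separated partners enter. Take the other starting point, and you arrive at a barrier that comes to 27.1 kcal/mol above the minimum at the reactant end of the path, in electronic energy at ωB97M-V/def2-TZVP//B3LYP-D3(BJ)/def2-SVP in the gas phase.

What about the level of theory? Level after level on the same structures (the saddle point and the minima on both sides, from B3LYP-D3(BJ)/def2-SVP), the barrier in electronic energy above the reactant at its lowest located minimum in the gas phase reads 18.5 kcal/mol at B3LYP-D3(BJ)/def2-SVP, 19.3 kcal/mol at B3LYP-D3(BJ)/def2-TZVP, 25.7 kcal/mol at M06-2X/6-311+G(d,p), 26.0 kcal/mol at ωB97X-D/def2-SVP and 27.1 kcal/mol at ωB97M-V/def2-TZVP. Now hold each against the level of the geometries, one at a time. To begin with, set against B3LYP-D3(BJ)/def2-SVP, B3LYP-D3(BJ)/def2-TZVP//B3LYP-D3(BJ)/def2-SVP moves the barrier, counted from the reactant at its lowest located minimum, by 0.8 kcal/mol: the two values count as about the same; both barriers are in electronic energy in the gas phase. Next, set against B3LYP-D3(BJ)/def2-SVP, M06-2X/6-311+G(d,p)//B3LYP-D3(BJ)/def2-SVP raises the barrier, counted from the reactant at its lowest located minimum, by 7.2 kcal/mol; both barriers are in electronic energy in the gas phase. Then, set against B3LYP-D3(BJ)/def2-SVP, ωB97X-D/def2-SVP//B3LYP-D3(BJ)/def2-SVP raises the barrier, counted from the reactant at its lowest located minimum, by 7.5 kcal/mol; both barriers are in electronic energy in the gas phase.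

Where does the step lead? The path ends with a reaction energy of -0.3 kcal/mol between the minima at the two ends of the path, in electronic energy at ωB97M-V/def2-TZVP//B3LYP-D3(BJ)/def2-SVP in the gas phase. The second count gives a reaction energy of -0.3 kcal/mol between the reactant and the product, each at its lowest located minimum, in electronic energy at ωB97M-V/def2-TZVP//B3LYP-D3(BJ)/def2-SVP in the gas phase. The geometry's own level gives a reaction energy of -6.1 kcal/mol between the minima at the two ends of the path, in electronic energy at B3LYP-D3(BJ)/def2-SVP in the gas phase. The blind forecast of -6.0 kcal/mol for the reaction energy in electronic energy between the reactant and the product, each at its lowest located minimum at ωB97M-V/def2-TZVP//B3LYP-D3(BJ)/def2-SVP in the gas phase lies 5.7 kcal/mol under the calculated value.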